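How high is the barrier when this copper hydride meets its alkene? Before any energy, I go to the drawing: `[CuH:1]<-1<-2(<-[CH2:3]=[CH:4]1CN(S(=O)(c1cc(ccc1)N)=O)c1nc3c(s1)cc(F)cc3)<-[P](C)(CC[P]2(C)C)C>>[Cu:1]<-1([CH2:3][CH2:4]CN(c2sc3c(n2)ccc(F)c3)S(=O)(=O)c2cc(N)ccc2)<-[P](C)(C)CC[P]1(C)C`. The drawing shows an insertion of an alkene into a copper-hydrogen bond that leaves copper on the end carbon. At the start Cu1 carries bis(dimethylphosphino)ethane. Besides that chelate ring, Cu1 holds H1 as a hydride and grips the alkene C3-C4 side-on. The neural network potential OrbMol v2 supplied energies and structures; the potential was trained to reproduce ωB97M-V/def2-TZVPD, and a small network, taught at that level on copper hydride insertions that leave copper on the inner carbon and on like steps at other metals, but on none that leave copper on the end carbon, corrected both geometries and energies. Now the alkene itself: C3 carries only hydrogens, while C4 carries the side chain. That chain ends in a sulfonamide, whose nitrogen holds a fluorinated fused ring system and whose sulfur holds an aminophenyl group. None of that substitution changes in the end drawing, where Cu1 holds C3 as an alkyl group and keeps its phosphorus chelate. As the drawing has it, C4-H1 forms, and Cu1-H1 and Cu1-C4 break. Which carbon takes H1? The drawing set the direction of addition, the calculation did not find it, and the direction that puts Cu1 on C4 is not part of this account. Does the hydride go after some other part of the molecule first? Whether the hydride would take another group of the molecule first was not examined. And which spin state applies here? The complex was treated as a singlet throughout. This is one step of the cycle, from a complex treated as already formed. On to the geometry, with H1 as the atom to watch. Cu1-H1 goes from 1.57 Å at the start to 1.60 Å in the transition state. At the transition state C4-H1 is 1.63 Å. For the alkene hold, I note two sets of values. At the start Cu1-C4 is 2.11 Å, at the saddle point 2.08 Å. At the start C4-C3 is 1.37 Å, at the transition state 1.43 Å. No bond lengths are given for the end, as too few were checked. Barriers count from the first minimum, as gas-phase electronic energy. Getting from the first minimum to the saddle point means clearing a 7.9 kcal/mol barrier. The path started from one initial conformer. The step ends 19.5 kcal/mol below its start. Zero-point energy is not part of the electronic energies, and a hydrogen moves in this step.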